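`C[B:7](C)[C@H:8]1[CH:3]=[CH:9][CH:4]=[C:5]1c1ccc(Br)cc1`

B7-C8 has to break and B7-C5 has to form in `C[B:7](C)[C@H:8]1[CH:3]=[CH:9][CH:4]=[C:5]1c1ccc(Br)cc1>>C[B:7](C)[C@@:5]1(c2ccc(Br)cc2)[CH:8]=[CH:3][CH:9]=[CH:4]1`. The boron atom B7 carries two methyl groups and moves from ring carbon C8 to its neighbour C5, the ring carbon that bears the bromophenyl group. The drawn ring answers with its own changes: C8-C3 rises to a double bond and C4-C9 rises to a double bond, while C5-C4 drops to a single bond and C9-C3 drops to a single bond.

The step drawn here, read from left to right, is a [1,5]-sigmatropic shift of a boryl group around a cyclopentadiene ring.

How high is the climb from this reactant to the saddle point? What follows is electronic energy at ωB97M-V/def2-TZVP on geometries from B3LYP-D3(BJ)/def2-SVP in the gas phase wherever nothing else is named, with each barrier counted from the reactant at its lowest located minimum. The step has a barrier in electronic energy above the reactant at its lowest located minimum at ωB97M-V/def2-TZVP//B3LYP-D3(BJ)/def2-SVP in the gas phase that comes to 7.5 kcal/mol.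

What becomes of that number when the kind of energy moves on from the bare electronic one? With zero-point energy, the step has a barrier in electronic energy with zero-point energy above the reactant at its lowest located minimum at ωB97M-V/def2-TZVP//B3LYP-D3(BJ)/def2-SVP in the gas phase that comes to 7.3 kcal/mol.

The next kind is enthalpy. The enthalpy of activation is the heat taken up at constant pressure in going from the reactant to the saddle point. In enthalpy, the step shows a barrier in enthalpy above the reactant at its lowest located minimum at ωB97M-V/def2-TZVP//B3LYP-D3(BJ)/def2-SVP in the gas phase that comes to 6.8 kcal/mol.

And in free energy? The harmonic treatment gives a barrier in free energy (harmonic, 1 atm) above the reactant at its lowest located minimum at ωB97M-V/def2-TZVP//B3LYP-D3(BJ)/def2-SVP in the gas phase that comes to 8.6 kcal/mol. With low modes after Grimme, the step has a barrier in free energy (low modes after Grimme, 1 atm) above the reactant at its lowest located minimum at ωB97M-V/def2-TZVP//B3LYP-D3(BJ)/def2-SVP in the gas phase that comes to 8.1 kcal/mol.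

Does the standard state touch these figures? The molar state gives a barrier in free energy (harmonic, 1 M) above the reactant at its lowest located minimum at ωB97M-V/def2-TZVP//B3LYP-D3(BJ)/def2-SVP in the gas phase that comes to 8.6 kcal/mol. With the low modes treated after Grimme, it gives a barrier in free energy (low modes after Grimme, 1 M) above the reactant at its lowest located minimum at ωB97M-V/def2-TZVP//B3LYP-D3(BJ)/def2-SVP in the gas phase that comes to 8.1 kcal/mol.

What do other levels make of the same saddle point? Keeping the structures of the saddle point and of the minima on both sides as B3LYP-D3(BJ)/def2-SVP gave them, the barrier in electronic energy above the reactant at its lowest located minimum in the gas phase is 9.7 kcal/mol at B3LYP-D3(BJ)/def2-SVP, 7.5 kcal/mol at M06-2X/def2-TZVP, 6.9 kcal/mol at PBE0-D3(BJ)/def2-SVP and 7.5 kcal/mol at ωB97M-V/def2-TZVP. Against the geometry's own level, in electronic energy in the gas phase, the change from B3LYP-D3(BJ)/def2-SVP to M06-2X/def2-TZVP//B3LYP-D3(BJ)/def2-SVP lowers the barrier, counted from the reactant at its lowest located minimum, by 2.2 kcal/mol. In the same comparison, in electronic energy in the gas phase, the change from B3LYP-D3(BJ)/def2-SVP to PBE0-D3(BJ)/def2-SVP//B3LYP-D3(BJ)/def2-SVP lowers the barrier, counted from the reactant at its lowest located minimum, by 2.8 kcal/mol.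

Does a continuum medium touch the climb? For acetonitrile, going from the gas phase to a conductor-like polarizable continuum model of acetonitrile at B3LYP-D3(BJ)/def2-SVP, in electronic energy, moves the barrier, counted from the reactant at its lowest located minimum, by 0.2 kcal/mol, which counts as about the same, and going from the gas phase to the SMD (solvation model based on density) continuum model of acetonitrile at B3LYP-D3(BJ)/def2-SVP, in electronic energy, moves the barrier, counted from the reactant at its lowest located minimum, by 0.4 kcal/mol, which counts as about the same. For toluene, going from the gas phase to a conductor-like polarizable continuum model of toluene at B3LYP-D3(BJ)/def2-SVP, in electronic energy, moves the barrier, counted from the reactant at its lowest located minimum, by 0.1 kcal/mol, which counts as about the same, and going from the gas phase to the SMD (solvation model based on density) continuum model of toluene at B3LYP-D3(BJ)/def2-SVP, in electronic energy, moves the barrier, counted from the reactant at its lowest located minimum, by 0.3 kcal/mol, which counts as about the same.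

Where does the step lead once boron stands on C5? The path ends with a reaction energy in electronic energy between the minima at the two ends of the path at ωB97M-V/def2-TZVP//B3LYP-D3(BJ)/def2-SVP in the gas phase that comes to 5.8 kcal/mol. The same path shows a reaction energy in electronic energy between the minima at the two ends of the path at B3LYP-D3(BJ)/def2-SVP in the gas phase that comes to 8.1 kcal/mol.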